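Look first at what sits around the reacting atoms in `Fc1ccccc1[N+:8]([BH3-:9])=[CH2:3]>>Fc1ccccc1[N:8]([BH2:9])[CH3:3]`: N8 carries an aryl ring with a fluorine ortho to N8, C3 is a methylene end, and B9 carries three hydrogens, H9 among them. The step drawn here, read from left to right, is a hydride shift from boron to carbon in the Lewis adduct of a borane and an imine. The step starts from the Lewis adduct of the borane and the imine, and the B-N bond stays; the saddle point and the path are computed here for that adduct alone, in the gas phase. What exactly are you looking at on the left? It is a single molecule with two formal charges: N8 is positive and drawn with a double bond to C3, while B9 is negative and joined to N8 by a single bond. Which bonds must change? The B9-H9 bond breaks, and the H9-C3 bond forms as H9 passes from B9 to C3. The C3-N8 bond drops to a single bond. And what do you have on the right? It is a neutral molecule with no formal charges. C3 is now a methyl carbon with three hydrogens, the former H9 among them, and B9 keeps two hydrogens and its link to N8. The geometries are those optimised in the gas phase, and a solvent model enters by single-point energies on them; every barrier here is an electronic energy at B3LYP-D3(BJ)/def2-SVP; the zero of every barrier is the reactant at its lowest located minimum. For this step the calculation gives a barrier of 26.3 kcal/mol in the gas phase and of 27.9 kcal/mol in a conductor-like polarizable continuum model of toluene: the change of medium shifts the barrier by +1.6 kcal/mol. Taking the 108 counted steps of the class together, the barrier shifts by a median of +1.4 kcal/mol, in eight of ten steps by +1.0 kcal/mol to +1.8 kcal/mol; this step, itself counted, lies within that span. Turning to a further step of this class, add 1.4 kcal/mol to its barrier in the gas phase to estimate the one in the conductor-like model of toluene, in most cases within 0.4 kcal/mol, the span's greatest distance from the median; the margin is as wide as the shift scatters in the class and says nothing of a model's accuracy. For the step at hand, 26.3 kcal/mol plus 1.4 kcal/mol gives 27.7 kcal/mol; computed in the conductor-like model of toluene, the barrier is 27.9 kcal/mol; the gap, 0.2 kcal/mol, lies inside the margin; with nothing added the gap would be 1.6 kcal/mol.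

How often such an estimate holds was counted on some computed cases of the class; for further cases it may hold less often.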